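Which atoms join in this step, and what happens to the bonds around them?

Look at the two ends of the chain in `C[C:1]#[N+:8][N-:2]/[CH:4]=[N:3]/C(F)(F)F>>C[c:1]1[n:8][n:2][cH:4][n:3]1C(F)(F)F`: a methyl group sits on C1 and a trifluoromethyl group sits on N3. The step drawn here, read from left to right, is a ring closure of an N-imidoyl nitrile imine to a 4H-1,2,4-triazole.

The reactant is an open chain. C1 is triple-bonded to N8, N8 is bonded to N2, N2 is bonded to C4, and C4 is double-bonded to N3. C4 carries one hydrogen. N8 bears a formal positive charge and N2 a formal negative charge. The product is a five-membered ring of three nitrogens and two carbons, with no formal charge on any atom. The one new bond is C1-N3, and it closes the ring. No bond breaks in the drawing. N2-C4 rises to a double bond, and C4-N3 drops to a single bond. C1-N8, a triple bond in the reactant, stands as a double bond in the product. C1 and N3 each have two neighbours in the reactant and three in the product.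

By reaction energy is meant the difference between the reactant and the product, each at its lowest located minimum; electronic energies in the gas phase are used throughout; both levels are run on one set of geometries, from B3LYP-D3(BJ)/def2-SVP. For this step the calculation gives a reaction energy of -43.7 kcal/mol at M06-2X/def2-TZVP and of -47.3 kcal/mol at ωB97M-V/def2-TZVP; that is a shift of -3.6 kcal/mol. Over 33 counted steps of this class, the shift has a median of -3.8 kcal/mol, eight of ten from -4.3 kcal/mol to -3.4 kcal/mol; among those counted, this step lies inside that span. On a further step of the class, the class's rule gives its reaction energy at ωB97M-V/def2-TZVP as the one at M06-2X/def2-TZVP less 3.8 kcal/mol, with a margin of 0.5 kcal/mol, as far as that span reaches from the median; that margin is on the change of level alone. On this step: -43.7 kcal/mol less 3.8 kcal/mol gives -47.5 kcal/mol, against -47.3 kcal/mol at ωB97M-V/def2-TZVP; 0.2 kcal/mol apart, inside the margin.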